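`CC/[N:8]=[C:3](\c1cccnc1)[N:2](C)[C:7](C)=O>>CC[N:8](/[C:3](c1cccnc1)=[N:2]/C)[C:7](C)=O`

`CC/[N:8]=[CH:3]/[N:2](C)[C:7](C)=O>>CC[N:8](/[CH:3]=[N:2]/C)[C:7](C)=O`

The two reactions drawn here belong to one class: read from left to right, each is a 1,3-shift of an acyl group between the two nitrogens of an amidine.

Both reactions start from the same frame: C3 is double-bonded to N8 and single-bonded to N2, N8 carries an ethyl group, and N2 carries a methyl group and an acetyl group whose carbonyl carbon is C7. The chemistry is also the same in the 3-pyridyl member and the hydrogen member: the acetyl group changes nitrogen, so C7-N8 forms and C7-N2 breaks in the same step. Inside the amidine, N2-C3 rises to a double bond and C3-N8 drops to a single bond.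

One group separates the two reactions, and it sits on C3. The 3-pyridyl member has a 3-pyridyl group there, and the hydrogen member has a plain hydrogen atom. The 3-pyridyl group is a six-membered ring with one ring nitrogen, attached through a ring carbon, and none of its ring bonds changes in the drawing. C3 makes and breaks no bond as drawn, though its two bonds to nitrogen change order. That puts the varied group on the central amidine carbon, right next to N2 and N8, the two atoms that trade the acetyl group.

Each product is again an amidine carrying an acetyl group on one nitrogen: N8 holds the ethyl and acetyl groups, N2 holds its methyl group and is double-bonded to C3, and C3 keeps its 3-pyridyl group or its hydrogen.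

Which barrier is the lower is said only for gaps over 1.0 kcal/mol; for either member a barrier is the height above the reactant at its lowest located minimum; the geometries come from the gas phase for both media; the barriers are given in electronic energy, all of them at B3LYP-D3(BJ)/def2-SVP.

In the gas phase the barrier is 30.2 kcal/mol for the 3-pyridyl member and 40.8 kcal/mol for the hydrogen member; the gap is 10.6 kcal/mol, and the lower barrier is the 3-pyridyl member's.

The 3-pyridyl member comes to a barrier of 28.1 kcal/mol in a conductor-like polarizable continuum model of acetonitrile, the hydrogen member to one of 38.7 kcal/mol; between the two lies a gap of 10.6 kcal/mol, the 3-pyridyl member being the lower.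

Set against the gas phase, the conductor-like model of acetonitrile moves the 3-pyridyl member's barrier by -2.1 kcal/mol and the hydrogen member's by -2.1 kcal/mol: taken as the hydrogen member's barrier less the 3-pyridyl member's, the gap is +10.6 kcal/mol before the change and after, the same to the tenth.

Among 71 counted pairs that 64 reactions of the class form, a gap moves by 1.3 kcal/mol in the median where a barrier moves by 2.1 kcal/mol (sizes alone), and by 1.9 kcal/mol or less in eight pairs of ten; the order that is called in the gas phase, in 50 pairs, stands in the conductor-like model of acetonitrile in 39, is turned round in 1 and is too close to call in 10; this pair is one of those counted.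

Should a further pair of this class come up, the gap in the gas phase carries over to the conductor-like model of acetonitrile as it is, within 1.9 kcal/mol in eight cases of ten; against a gap's 1.3 kcal/mol, a barrier's own median move is 2.1 kcal/mol: more, but not twice as much; none of these numbers says how accurate the continuum model is.

This pair's own move of the gap, 0.0 kcal/mol, lies within the 1.9 kcal/mol that covers eight cases of ten; the pair's order holds: the 3-pyridyl member has the lower barrier in the gas phase and in the conductor-like model of acetonitrile.

How often such an estimate holds was counted on some computed cases of the class; for further cases it may hold less often.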